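I read the step as drawn: `[C@H]1(CCc2sccc2CC1)[N:2](CC)CCCCc1ccccc1.[CH3:8][Br:1]>>CC[N@@+:2](CCCCc1ccccc1)([C@H]1CCc2ccsc2CC1)[CH3:8].[Br-:1]`. The step is a substitution of halide by a tertiary amine. I mark what must change. N2-C8 forms and C8-Br1 breaks. N2 is a neutral nitrogen on the left and a cationic nitrogen with four carbon groups on the right. On the right, bromine is bromide. Now I think as the forecaster did, from the structures alone.

The forecaster pictured the lone pair of N2 attacking C8 from the back. The forecaster reasoned that two neutral molecules must give a cation and an anion. It argued that only the attraction between the partners pays for that separation. That should make the step hard. The forecaster judged bromide a good leaving group. It assumed that the three alkyl groups on N2 would make the nitrogen electron-rich and lower the barrier. The rings of the framework should help with the developing positive charge. A branched ring carbon on N2 should cost something in the approach, and the small methyl carbon should keep that cost small. Joining two molecules into one should add a free-energy cost on top of the electronic barrier. Freezing the flexible chain might add slightly to that. For the geometry, the forecaster expected C8-Br1 to be stretched clearly beyond its normal length. It expected N2-C8 to be longer than a finished bond but clearly advanced. The forecaster concluded with one figure for the barrier and one length for each changing bond.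

Now I turn to the calculation. Both energies and geometries are those of OrbMol v2, which is a neural network potential. Counting starts at the isolated molecules, with gas-phase free energy (1 atm, 298 K, low modes treated after Grimme), unless noted.

How large is the barrier? I commit to the computed value, a 32.1 kcal/mol barrier. The blind forecast of 27.0 kcal/mol for the barrier came out 5.1 kcal/mol too low. The barrier comes from one starting conformer.

Next, what does the saddle point look like? GFN2-xTB provided both the charges and the Wiberg bond orders. I read a bond order of 0.32 for N2-C8 in the transition state beside a bond order of 0.62 for C8-Br1.

I take the breaking bond now. The bromomethane has C8-Br1 measuring 1.94 Å at the path's start. The saddle point has C8-Br1 of length 2.42 Å at the transition state. The forecast of 2.50 Å for C8-Br1 came out 0.08 Å too long.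

The forming bond comes last. The product has N2-C8 at 1.50 Å in the path's last minimum. The saddle point has an N2-C8 distance of 2.04 Å in the transition state. The forecast of 2.05 Å for N2-C8 proved 0.01 Å too long. The potential imitates ωB97M-V/def2-TZVPD.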